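`CCC[N-:1]/[N+:2](C)=[N:4]/C.C[C:6]#[CH:5]`

In the chain of three nitrogens, N1 carries the propyl group and the formal negative charge, N2 carries a methyl group and the formal positive charge, and N4 carries a methyl group. In the alkyne, C6 carries a methyl group and C5 a hydrogen. The step as drawn is `CCC[N-:1]/[N+:2](C)=[N:4]/C.C[C:6]#[CH:5]>>CCC[N:1]1[N:2](C)[N:4](C)[C:6](C)=[CH:5]1`. As drawn, from left to right, this step is a 1,3-dipolar cycloaddition of an azimine to an alkyne. N4-C6 and N1-C5 are the two new bonds, and they close a ring of five atoms: N1, N2, N4, C6 and C5. N4-N2 drops to a single bond, and C6-C5 goes from a triple bond in the alkyne to a double bond in the product.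

The forecaster reasoned that this all-nitrogen dipole would have a small gap to the alkyne. It reasoned that the barrier should lie below that of an azide with the same alkyne. The forecaster reasoned that two strong nitrogen-carbon bonds would be made at the expense of one alkyne pi bond and the weak dipole pi bond. The azimine should be an easily consumed, high-energy dipole, so the step should run strongly downhill.

How high is the saddle point? Here the level is ωB97M-V/def2-TZVP//B3LYP-D3(BJ)/def2-SVP in the gas phase, energies are told in electronic energy and a barrier is measured from the separated molecules, save where something else is named. The calculation gives a 28.0 kcal/mol barrier at ωB97M-V/def2-TZVP//B3LYP-D3(BJ)/def2-SVP in the gas phase, in electronic energy, above the separated molecules. The blind forecast of 16.0 kcal/mol for the barrier in electronic energy above the separated molecules at ωB97M-V/def2-TZVP//B3LYP-D3(BJ)/def2-SVP in the gas phase was 12.0 kcal/mol too low.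

Zero-point energy comes in next and leads to a 29.1 kcal/mol barrier at ωB97M-V/def2-TZVP//B3LYP-D3(BJ)/def2-SVP in the gas phase, in electronic energy with zero-point energy, above the separated molecules. Enthalpy then yields a 28.4 kcal/mol barrier at ωB97M-V/def2-TZVP//B3LYP-D3(BJ)/def2-SVP in the gas phase, in enthalpy, above the separated molecules. Going from electronic energy to enthalpy at B3LYP-D3(BJ)/def2-SVP in the gas phase moves the barrier, counted from the separated molecules, by 0.4 kcal/mol: the two values count as about the same. The harmonic free energy brings a 40.7 kcal/mol barrier at ωB97M-V/def2-TZVP//B3LYP-D3(BJ)/def2-SVP in the gas phase, in free energy (harmonic, 1 atm), above the separated molecules. Going from electronic energy to free energy (harmonic, 1 atm) at B3LYP-D3(BJ)/def2-SVP in the gas phase raises the barrier, counted from the separated molecules, by 12.7 kcal/mol.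

The treatment of low modes after Grimme places the entropy of each vibration between that of a harmonic oscillator and that of a free rotor, closer to the rotor the softer the vibration, while zero-point energy and enthalpy stay harmonic. With that treatment the calculation arrives at a 40.9 kcal/mol barrier at ωB97M-V/def2-TZVP//B3LYP-D3(BJ)/def2-SVP in the gas phase, in free energy (low modes after Grimme, 1 atm), above the separated molecules. Going from electronic energy to free energy (low modes after Grimme, 1 atm) at B3LYP-D3(BJ)/def2-SVP in the gas phase raises the barrier, counted from the separated molecules, by 12.9 kcal/mol.

The change of standard state comes last among the kinds of energy. For the harmonic treatment it brings a 38.8 kcal/mol barrier at ωB97M-V/def2-TZVP//B3LYP-D3(BJ)/def2-SVP in the gas phase, in free energy (harmonic, 1 M), above the separated molecules. For the treatment after Grimme the figure is a 39.0 kcal/mol barrier at ωB97M-V/def2-TZVP//B3LYP-D3(BJ)/def2-SVP in the gas phase, in free energy (low modes after Grimme, 1 M), above the separated molecules.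

Where the step leads remains. The path ends with a -46.3 kcal/mol reaction energy at ωB97M-V/def2-TZVP//B3LYP-D3(BJ)/def2-SVP in the gas phase, in electronic energy, between the minima at the two ends of the path. The same minima show a -44.1 kcal/mol reaction energy at B3LYP-D3(BJ)/def2-SVP in the gas phase, in electronic energy, between the minima at the two ends of the path. The separate molecules show a -51.9 kcal/mol reaction energy at ωB97M-V/def2-TZVP//B3LYP-D3(BJ)/def2-SVP in the gas phase, in electronic energy, between the separate, relaxed molecules of the two sides. The blind forecast of -52.0 kcal/mol for the reaction energy in electronic energy between the separate, relaxed molecules of the two sides at ωB97M-V/def2-TZVP//B3LYP-D3(BJ)/def2-SVP in the gas phase was 0.1 kcal/mol too low, which counts as a hit.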